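Start with what sits at the reacting atoms of `C[B:5](C)[CH2:2]/[CH:3]=[CH:6]/c1cccc(C#N)c1`. Which groups do you find there? Boron B5 carries two methyl groups, and its third bond goes to C2, a methylene carbon. Joined to C2 you see C3, which bears one hydrogen and is linked by a double bond to C6. C6 bears one hydrogen and a benzene ring, and that ring has a cyano group meta to the ring carbon bonded to C6. The double bond is drawn trans, with C2 and the ring on opposite sides of it. No atom in the molecule carries a formal charge.

Now write the step out as drawn: `C[B:5](C)[CH2:2]/[CH:3]=[CH:6]/c1cccc(C#N)c1>>C[B:5](C)[C@H:6](c1cccc(C#N)c1)[CH:3]=[CH2:2]`. As drawn, from left to right, this step is a 1,3-borotropic shift of an allylboron compound.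

What has to change? You can count four bonds between labelled atoms. The bond B5-C2 breaks, and a new bond B5-C6 forms. Within the chain of carbons, C2-C3 rises to a double bond and C3-C6 drops to a single bond. The chain itself stays in one piece, since no carbon-carbon bond breaks. The two methyl groups stay on boron, and the ring with its cyano group stays on C6.

And what is new in the product, `[CH2:2]=[CH:3][C@H:6]([B:5](C)C)c1cccc(C#N)c1`? C2 is now a methylene end with two hydrogens, doubly bonded to C3, and it has lost boron. C6 now bears boron, hydrogen, the ring and C3, four different groups, and you find it drawn as a stereocentre.

Gas phase, electronic energies, barriers from the reactant at its lowest located minimum; the geometries come from B3LYP-D3(BJ)/def2-SVP. From B3LYP-D3(BJ)/def2-SVP to B3LYP-D3(BJ)/def2-TZVP this step's barrier goes from 16.2 kcal/mol to 17.9 kcal/mol: by +1.7 kcal/mol. Among the 49 steps of its class computed alike the median move is +2.2 kcal/mol; between +1.6 kcal/mol and +2.6 kcal/mol lie eight of ten: this step lies inside that span. In eight of ten or more of these steps the class's median, added to the barrier at B3LYP-D3(BJ)/def2-SVP, gave the barrier at B3LYP-D3(BJ)/def2-TZVP to within 0.6 kcal/mol: on a next step of the class computed alike allow for that much. On this step itself 16.2 kcal/mol with the median added gives 18.4 kcal/mol, 0.5 kcal/mol from the 17.9 kcal/mol at B3LYP-D3(BJ)/def2-TZVP: within that allowance; without the median added the miss is 1.7 kcal/mol; this step is itself among the 49 steps counted.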